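`c1ccc([C:4]#[N+:8][N-:1][C:9](C2CCC2)=[CH2:7])cc1`

We have one bond to make, C4-C7, and as drawn no bond breaks outright. Let us put the whole step on the board: `c1ccc([C:4]#[N+:8][N-:1][C:9](C2CCC2)=[CH2:7])cc1>>c1ccc([C:4]2=[N:8][N:1]=[C:9](C3CCC3)[CH2:7]2)cc1`.

As drawn, from left to right, this step is a 1,5-electrocyclisation of an N-vinyl nitrile imine.

Let us read the left side atom by atom. C4 carries the phenyl ring and is drawn with a triple bond to N8. N8 bears a formal plus charge, N1 bears a formal minus charge, and a single bond joins the two. N1 is joined to C9 by a single bond as well. C9 carries the cyclobutane ring and is double-bonded to C7, the methylene end. So the atoms C4, N8, N1, C9 and C7 make up an open chain of five, and C4 and C7 are its two termini.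

Now the right side. The product holds a five-membered ring with two nitrogen atoms side by side, and it carries no formal charge. C4-C7 is the new bond that closes this ring. C4 still carries the phenyl ring, C9 still carries the cyclobutane ring, and C7 keeps its two hydrogens. On the drawn structures, C9-C7 drops to a single bond and N1-C9 rises to a double bond. C4-N8 goes from triple to double. N1-N8 is drawn single on both sides.

That is the drawing; two conventions go on the board next. The level is B3LYP-D3(BJ)/def2-SVP in the gas phase and the energies are given in electronic energy, unless something else is named; a barrier is counted from the minimum at the reactant end of the path. By bond order is meant the Wiberg bond order in the IAO basis, by charge the IAO charge. The path runs in one stage.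

We keep our eyes on the termini, C4 and C7, and walk along the path from the reactant end. 4% into the stretch of the path in which the bonds change, the electronic energy at B3LYP-D3(BJ)/def2-SVP in the gas phase stands at 13.0 kcal/mol above the minimum at the reactant end of the path; C4-C7 is 2.69 Å long (bond order 0.12).

How high is the climb to the saddle point? The calculation finds a barrier in electronic energy above the minimum at the reactant end of the path at B3LYP-D3(BJ)/def2-SVP in the gas phase that comes to 17.1 kcal/mol. Beside it stands a barrier in electronic energy above the minimum at the reactant end of the path at ωB97M-V/def2-TZVP//B3LYP-D3(BJ)/def2-SVP in the gas phase that comes to 13.6 kcal/mol.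

Where on the path does the transition state lie? The transition state lies at 32% of the stretch of the path in which the bonds change.

And how far has the bond change come at that saddle point? Judged by how far the bond change has come at the transition state, 27% (under 40% early, over 60% late), the transition state is early; the per cent of the stretch says where it lies on the way, which is another measure.

Let us read C4 and C7 once more at that spot. 32% into the stretch of the path in which the bonds change, the electronic energy at B3LYP-D3(BJ)/def2-SVP in the gas phase stands at 17.1 kcal/mol above the minimum at the reactant end of the path; C4-C7 is 2.40 Å long (bond order 0.32).

At 32% of that stretch the path is not yet at its end: the energy there lies 56.8 kcal/mol above the minimum at the product end of the path. The calculation gives a reaction energy of -39.7 kcal/mol in electronic energy between the minima at the two ends of the path at B3LYP-D3(BJ)/def2-SVP in the gas phase. B3LYP-D3(BJ)/def2-SVP puts this step's reaction energy too high: on the same geometries ωB97M-V/def2-TZVP gives -51.1 kcal/mol.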